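Which bonds have to be made here, and which broken? You can read them off the labels of this reaction: `C/[N+:5]([CH2-:1])=[CH:7]/[C:8](C)=O.CC[C:6]#[CH:4]>>CC[C:6]1=[CH:4][C@@H:7]([C:8](C)=O)[N:5](C)[CH2:1]1`. The step drawn here, read from left to right, is a 1,3-dipolar cycloaddition of an azomethine ylide to an alkyne. Two bonds form, C7-C4 and C1-C6, and none breaks.

What does the ylide look like? Take `C/[N+:5]([CH2-:1])=[CH:7]/[C:8](C)=O`. Its nitrogen, N5, carries the formal positive charge and a methyl group. C1, a methylene end on N5, carries the formal negative charge. C7, doubly bonded to N5, bears one hydrogen and an acetyl group, whose carbonyl carbon is C8.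

And the alkyne? Take `CC[C:6]#[CH:4]`. C4 is its terminal carbon, with one hydrogen, and C6, at the other end of the triple bond, bears an ethyl group.

What do you get? Look at `CC[C:6]1=[CH:4][C@@H:7]([C:8](C)=O)[N:5](C)[CH2:1]1`. C7-C4 and C1-C6 close a five-membered ring of N5, C1, C6, C4 and C7. C4-C6, a triple bond in the alkyne, is a double bond in this ring. The carbon-nitrogen double bond of the ylide is a single bond here, and the formal charges are gone. C7 is a stereocentre as drawn.

Every barrier here is an electronic energy at B3LYP-D3(BJ)/def2-SVP; each barrier stands above the separated molecules; no structure was relaxed in a solvent model: each such model acts on the gas-phase geometries as they are. From the gas phase to a conductor-like polarizable continuum model of toluene this step's barrier goes from 4.4 kcal/mol to 5.9 kcal/mol: the change of medium shifts the barrier by +1.5 kcal/mol. Among the steps counted for the class, 142 in all, the shift of the barrier has +1.4 kcal/mol as its median and +1.0 kcal/mol to +1.7 kcal/mol as the span of eight in ten; this step, itself counted, lies within that span. As for a further step of this class, its barrier in the gas phase plus 1.4 kcal/mol stands for the one in the conductor-like model of toluene, plus or minus 0.4 kcal/mol, the span's greatest distance from the median; such a margin leaves the continuum model's own error aside. This step's barrier by the rule is 4.4 kcal/mol plus 1.4 kcal/mol, which is 5.8 kcal/mol; computed in the conductor-like model of toluene, the barrier is 5.9 kcal/mol, a distance of 0.1 kcal/mol, inside the margin; had nothing been added, 1.5 kcal/mol would lie between the two.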